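Bonds to make, bonds to break: the drawn reaction `Clc1ccc([C:4]#[N+:8][S-:3])cc1.C/[CH:2]=[CH:5]\C=O>>C[C@H:2]1[C:4](c2ccc(Cl)cc2)=[N:8][S:3][C@H:5]1C=O` settles both lists. Two new bonds have to be made, C4-C2 and S3-C5. Nothing has to be cut outright, but two multiple bonds each give up a bond: C2-C5 drops to a single bond, and C4-N8, drawn as a triple bond on the left, is drawn as a double bond on the right.

Take the partners one at a time. One is a nitrile sulfide: a chlorophenyl ring on C4, C4 tied to N8, and N8 tied to a terminal sulfur, S3. The chlorine stands para to C4 on that ring. The drawing puts a formal plus on N8 and a formal minus on S3. The other partner is a four-carbon aldehyde with a cis carbon-carbon double bond: C2 carries a methyl group, C5 carries the formyl group, and those two groups stand cis across C2-C5.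

What links up with what? The chain C4, N8, S3 has two ends, and the pair C2, C5 has two ends. C4 goes to C2, the carbon with the methyl group, and S3 goes to C5, the carbon with the formyl group. Each end finds a partner, so a ring closes: C2, C4, N8, S3 and C5 make up a five-membered ring in the product. In that product C4 keeps the chlorophenyl ring and is double-bonded to N8, N8 is singly bonded to S3, and S3 is bonded to C5. The formal charges are gone from the drawing. The methyl group and the formyl group end up on neighbouring ring carbons, and C2 and C5 are both drawn as stereocentres, each with one hydrogen. One saddle point connects the two sides of this step, and in it the carbonyl of the formyl group lies s-cis to the reacting C2-C5 double bond.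

Energies are electronic, at B3LYP-D3(BJ)/def2-SVP; the barrier is counted from the complex of the two partners; each number in a solvent rests on single points at the gas-phase geometries and is set against the gas phase; 0.5 kcal/mol or less counts as about the same.

For the step as drawn, the calculation gives a barrier of 13.5 kcal/mol in the gas phase.

The new C4-C2 bond joins the carbon bearing the chlorophenyl ring to the carbon bearing the methyl group.

The conductor-like model lowers the barrier by 1.2 kcal/mol in acetonitrile and lowers it by 0.7 kcal/mol in toluene.

The new S3-C5 bond joins the terminal sulfur to the carbon bearing the formyl group.

SMD lowers the barrier by 0.9 kcal/mol in acetonitrile and lowers it by 0.1 kcal/mol in toluene: the second counts as about the same as in the gas phase.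

Between the conductor-like model and SMD the barrier differs most for toluene: by 0.6 kcal/mol, SMD's being the higher.

The charges are IAO charges.

The labelled atoms are the nitrile carbon C4, its nitrogen N8, the terminal sulfur S3 and the two alkene carbons C2 and C5, and the bonds changing at them are C4-C2, S3-C5, C4-N8 and C2-C5.

At the transition state the labelled atoms bear about as much charge, signs aside, as at the reactant end of the path.

Take 100 steps computed alike whose labelled atoms bear about as much charge, signs aside, at the transition state: acetonitrile in the conductor-like model lowers the barrier in 51 of them, leaves it about the same in 33 and raises it in 16; this step is among the 51 with the lower barrier; in SMD acetonitrile lowers this step's barrier.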